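`[C@H:4]1(CC[CH2:3][N:7]1[C:5]([C@@H:2]1c2c([CH2:1]1)cccc2)=[O:6])C(NC[C@H]1CC[C@H](CC1)N)=O`

How high is the barrier when the acyl group on N7 turns about its bond to the carbonyl carbon? Turn to the drawing.

`[C@H:4]1(CC[CH2:3][N:7]1[C:5]([C@@H:2]1c2c([CH2:1]1)cccc2)=[O:6])C(NC[C@H]1CC[C@H](CC1)N)=O`

The moving part is C5-N7. N7 belongs to a five-membered ring together with C3, C4 and two further carbons, and C4 carries a secondary amide chain that ends in a cyclohexane ring with an amino group at the far side. C5 bears O6 and C2, while C2 and C1 belong to a four-membered ring fused to a benzene ring. What happens here is a turn about the carbon-nitrogen bond of a tertiary amide. The side of O6 is held by C4 before the turn and by C3 after the turn. The coordinates and energies stem from OrbMol v2, a neural network potential.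

The forecaster began with the start form and read it as the customary prolyl amide arrangement, with the bulky acyl ring beside the less hindered ring carbon C3. It noticed that the hydrogen of the neighbouring secondary amide at C4 could reach O6 and form an internal hydrogen bond, a valuable contact in the gas phase. It then judged that the end form gave up this contact and pressed the substituted C4 toward the carbon bearing the four-membered ring, which placed the end above the start even if other contacts compensated in part. For the barrier, it reasoned that the turn broke the conjugation between the nitrogen lone pair and the carbonyl, and that gas-phase tertiary amides typically paid a substantial price for this. It added that the acyl group's α carbon C2, tied back in a ring, brought little strain to the ground state, and that at the saddle the side-chain hydrogen could turn toward the pyramidal N7 and recover part of the lost contact. Finally, it reasoned that the axis lost its partial double-bond character as N7 pyramidalised, which stretched the bond.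

The energies come next. The zero is the starting form, with gas-phase electronic energy, except where stated. The opening question has its answer here: the turn costs a barrier of 15.7 kcal/mol in electronic energy. A single starting conformer underlies the barrier. The same motion carries a barrier of 15.9 kcal/mol in free energy at 298 K, low modes treated after Grimme, and the final form faces a return barrier of 17.1 kcal/mol in electronic energy. Counted from the start, the final form is 1.4 kcal/mol lower in electronic energy, and the free energy of the step at 298 K comes to -1.1 kcal/mol. Only one of the two ways over the top was calculated.

The geometry traces the same path. C5-N7 runs from 1.36 Å through 1.44 Å in the transition structure to 1.36 Å. The angle sum at N7 goes from 359° before the turn to about 335° at the saddle point and to 359° after the turn. C5-O6 reads 1.20 Å in the transition structure, against 1.22 Å before the turn and 1.22 Å after the turn. C5-C2 is 1.51 Å before the turn, 1.50 Å at the transition state and 1.52 Å after the turn. The torsions then follow the turn itself. At the transition state the torsion O6-C5-N7-C3 comes to 75°; it is about 175° before the turn and about -5° after the turn. The dihedral angle O6-C5-N7-C4 moves from about 5° before the turn to -49° in the transition state and to about -175° after the turn. At the transition state both groups on N7 lean toward O6, one on each face of the carbonyl plane. The acyl side moves as well. The torsion N7-C5-C2-C1 moves from about 75° before the turn to 63° in the transition structure and to about 175° after the turn. A turn about C5-C2 comes with the motion. The potential was fitted to ωB97M-V with def2-TZVPD.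

The forecast can now be scored against the calculation. The forecast of 17.5 kcal/mol for the barrier in electronic energy lay 1.8 kcal/mol too high. For end minus start in electronic energy the forecast was 2.5 kcal/mol, 3.9 kcal/mol too high. For the axis at the saddle point the guess, 1.44 Å, equals what was computed.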